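`c1ccc([N+:1](=[CH2:2])[O-:8])cc1.C1C[CH:6]=[CH:7]1>>c1ccc([N:1]2[CH2:2][C@H:7]3CC[C@H:6]3[O:8]2)cc1`

`C1CC1[N+:1](=[CH2:2])[O-:8].C1C[CH:6]=[CH:7]1>>C1CC1[N:1]1[CH2:2][C@H:7]2CC[C@H:6]2[O:8]1`

Read from left to right, both reactions drawn here are of one class: each is a 1,3-dipolar cycloaddition of a nitrone to an alkene.

The single change between the two structures is the group on N1: the phenyl member carries a phenyl ring there, the cyclopropyl member a cyclopropyl ring, bound through one of its three carbons. Everything else in the drawings is shared. Each nitrone is a chain of C2, N1 and O8, with a methylene carbon at C2, a double bond from it to N1, a positive charge on N1 and a negative charge on O8. The partner in both reactions is cyclobutene, a four-membered carbon ring whose one double bond is C7-C6. Two bonds form: C2-C7 and O8-C6. C2-N1 drops to a single bond, and C7-C6 drops to a single bond. As drawn, no bond is cut completely, and the formal charges on N1 and O8 are gone in the products. N1 itself takes on no new partner. The changed group sits on this middle atom of the chain, next to C2 and O8, the two atoms of the nitrone that form new bonds. Each product is an isoxazolidine, a five-membered ring of N1, C2, C7, C6 and O8, fused along C7-C6 to the four-membered ring of cyclobutene, with the phenyl or cyclopropyl group still on N1.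

A gap is called only where it is larger than 1.0 kcal/mol; the energies at both levels rest on the geometries optimised at B3LYP-D3(BJ)/def2-SVP; the zero of both barriers is the separated molecules; the barriers are given in electronic energy, in the gas phase. For the phenyl member the barrier at B3LYP-D3(BJ)/def2-SVP is 3.7 kcal/mol, for the cyclopropyl member it is 9.0 kcal/mol: the phenyl member has the lower barrier, by 5.3 kcal/mol. At ωB97M-V/def2-TZVP, the phenyl member has a barrier of 10.0 kcal/mol and the cyclopropyl member one of 14.8 kcal/mol: the phenyl member has the lower barrier, by 4.8 kcal/mol. The phenyl member's barrier moves by +6.3 kcal/mol from B3LYP-D3(BJ)/def2-SVP to ωB97M-V/def2-TZVP, the cyclopropyl member's by +5.8 kcal/mol; the gap, the cyclopropyl member's barrier less the phenyl member's, goes from +5.3 kcal/mol to +4.8 kcal/mol: a move of 0.5 kcal/mol. For the 340 pairs counted in this class, which 432 reactions make up, a gap moves by 0.6 kcal/mol in the median where a barrier moves by 5.3 kcal/mol (sizes alone), and by 1.0 kcal/mol or less in eight pairs of ten; taken over the 249 pairs whose gap is called at B3LYP-D3(BJ)/def2-SVP: the same order at ωB97M-V/def2-TZVP in 214, the other order in 1, too close to call in 34; this pair is one of those counted. Turning to a further pair of the class, the estimate of the gap at ωB97M-V/def2-TZVP is the gap at B3LYP-D3(BJ)/def2-SVP, to within 1.0 kcal/mol in eight cases of ten; the barriers themselves move at least twice as far: 5.3 kcal/mol in the median against 0.6 kcal/mol; these numbers are on the change of level alone, not on how true either level is. This pair's gap moves by 0.5 kcal/mol, within the allowance of 1.0 kcal/mol; the order of the two holds, with the phenyl member the lower at B3LYP-D3(BJ)/def2-SVP as at ωB97M-V/def2-TZVP.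

How often such an estimate holds was counted on some computed cases of the class; for further cases it may hold less often.

The members are compared by their endo transition states, and the exo ones are left out.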